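The forecaster thought at once of the two bonds to sulfur on seeing `C[C@H:1]1[CH:4]=[C:2](c2cccc(C#N)c2)[CH2:6][S:9]1(=O)=O>>C/[CH:1]=[CH:4]/[C:2](c1cccc(C#N)c1)=[CH2:6].O=[S:9]=O`. As drawn, from left to right, this step is a cheletropic loss of sulfur dioxide from a 3-sulfolene to a diene. Let us read the drawing slowly, here at the board. The ring has five atoms: S9, C1, C4, C2 and C6. S9 carries two oxygens and is bonded to C1 and C6. C1 carries a methyl group, C2 carries an aryl group bearing a cyano group, and C4 and C2 share the ring's double bond. Going across the arrow, C1-S9 and C6-S9 break, sulfur dioxide leaves, C1-C4 and C2-C6 each rise to a double bond, and C4-C2 drops to a single bond.

What should someone with only this drawing say? The forecaster reasoned that the methyl group on C1 would weaken C1-S9 slightly. That bond should then be somewhat more advanced at the transition state than C6-S9. The forecaster argued that the aryl group on C2 would extend the conjugation of the forming diene and lower the barrier a little. The cyano group was thought to be too remote to do much. The forecaster concluded that the barrier would come out at one definite figure, and it guessed that figure from these effects. The forecaster reasoned that a step costing energy would have a late transition state. Both bonds to sulfur should then be stretched beyond their normal length, with C6-S9 expected to stay the shorter of the two.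

Now we open the calculation. The transition state carries a single imaginary frequency of 230i cm-1, and the path has a single stage. Let us take the bonds to sulfur in turn. The ring holds sulfur by a C1-S9 distance of 1.86 Å at the reactant end of the path and a C6-S9 distance of 1.84 Å. On the methyl side the optimised structure has a C1-S9 distance of 2.47 Å at the transition state, and the forecast of 2.45 Å for C1-S9 came out 0.02 Å too short, which counts as a hit. Across the ring we find a C6-S9 distance of 2.10 Å. The forecast of 2.35 Å for C6-S9 came out 0.25 Å too long.

We turn to bond orders now, and we fix their meaning: by bond order is meant the Wiberg bond order in the IAO basis, by charge the IAO charge, at B3LYP-D3(BJ)/def2-SVP. The two bonds to sulfur stand at C1-S9 with a bond order of 0.27 at the transition state and C6-S9 with a bond order of 0.48. Along the carbon chain we write C1-C4 with a bond order of 1.40, C4-C2 with a bond order of 1.45 and C2-C6 with a bond order of 1.25. How far has each bond to sulfur come? C1-S9 has made 63% of its change in bond order, and C6-S9 has made 38% of its change in bond order. At the transition state, C1-S9 is further along than C6-S9. The motion over the saddle is shared out across the pair: C1-S9 makes up 44% of the stretching of the two breaking bonds in the imaginary mode, and C6-S9 makes up 56% of the stretching of the two breaking bonds in the imaginary mode.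

We can also write charges beside the atoms. For sulfur we have S9 with a charge of 1.90 e at the reactant end of the path and then S9 with a charge of 1.52 e at the transition state. The methyl-bearing carbon has C1 with a charge of -0.28 e at the reactant end of the path and then C1 with a charge of -0.12 e at the transition state. The methylene end has C6 with a charge of -0.45 e at the reactant end of the path and then C6 with a charge of -0.37 e at the transition state.

Where, then, does the transition state stand on the path? On average the two breaking bonds stand at 51% of their change in bond order. The blind forecast that the transition state would be late does not hold: the transition state is central.

We turn to energies now, and we agree on a convention: the level is ωB97M-V/def2-TZVP//B3LYP-D3(BJ)/def2-SVP in the gas phase and the energies are given in electronic energy with zero-point energy, unless something else is named; a barrier is counted from the reactant at its lowest located minimum. For the two sides of the arrow the calculation has a 13.4 kcal/mol reaction energy in electronic energy with zero-point energy between the separate, relaxed molecules of the two sides at ωB97M-V/def2-TZVP//B3LYP-D3(BJ)/def2-SVP in the gas phase. Two continuum models go on the board next. Going from the gas phase to the SMD (solvation model based on density) continuum model of acetonitrile at B3LYP-D3(BJ)/def2-SVP, in electronic energy, raises the barrier, counted from the reactant at its lowest located minimum, by 1.3 kcal/mol. Going from the gas phase to the SMD (solvation model based on density) continuum model of toluene at B3LYP-D3(BJ)/def2-SVP, in electronic energy, moves the barrier, counted from the reactant at its lowest located minimum, by 0.7 kcal/mol, which counts as about the same. Now the climb itself. With the saddle point and the minima on both sides kept as optimised at B3LYP-D3(BJ)/def2-SVP, the barrier in electronic energy with zero-point energy above the reactant at its lowest located minimum in the gas phase comes to 16.7 kcal/mol at B3LYP-D3(BJ)/def2-SVP, 19.0 kcal/mol at B3LYP-D3(BJ)/6-31G(d), 26.8 kcal/mol at M06-2X/6-31G(d), 29.3 kcal/mol at ωB97X-D/def2-TZVP and 29.7 kcal/mol at ωB97M-V/def2-TZVP. The blind forecast of 33.0 kcal/mol for the barrier in electronic energy with zero-point energy above the reactant at its lowest located minimum at ωB97M-V/def2-TZVP//B3LYP-D3(BJ)/def2-SVP in the gas phase came out 3.3 kcal/mol too high.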